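Bonds in play in `OC[CH2:3][C@H:1]1C[O:8]1>>C1[O+:8]=[C-:1]1.OC[CH3:3]`: C3-H1 has to be made, C1-H1 and C3-C1 have to be broken. Its class: steps of two public data sets, computed anew, in which bonds between the same elements form, break and change their order in the same pattern.

The reactant `OC[CH2:3][C@H:1]1C[O:8]1` is an epoxide carrying a two-carbon chain that ends in a hydroxyl group. Its ring has three members: two carbons and one oxygen. C1 is the ring carbon that bears the chain; besides the chain it holds H1, the ring oxygen O8 and the ring methylene carbon, and it is the one stereocentre as drawn. C3 is the chain methylene bonded directly to C1; its other carbon neighbour bears the hydroxyl group, and that group stands on none of the bonds that change. O8 is bonded to C1 and to the ring methylene carbon. That methylene carbon keeps its two hydrogens on both sides of the arrow.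

H1 passes from C1 to C3, and C3-C1 breaks in the same step, so the chain comes away from the ring as a separate molecule. At the saddle point C3, C1 and H1 form a ring of three atoms, and C1-O8 lies outside that ring. Two molecules come out. The chain is now ethanol, `[CH3:3]CO`, with a methyl group at C3. The other molecule, `[C-:1]1=[O+:8]C1`, has a three-membered ring of its own. In it C1-O8 rises to a double bond, O8 bears a formal positive charge, and C1 bears a formal negative charge and no hydrogen.

Geometries from B3LYP-D3(BJ)/def2-SVP; on them electronic energies in the gas phase, barriers from the minimum at the reactant end of the path. -0.5 kcal/mol: by so much this step's barrier moves from B3LYP/def2-SVP, 89.0 kcal/mol, to B3LYP-D3(BJ)/def2-SVP, 88.5 kcal/mol. Among the 223 steps of its class computed alike the median move is -0.3 kcal/mol; between -0.6 kcal/mol and +0.2 kcal/mol lie eight of ten: this step lies inside that span. Between B3LYP/def2-SVP and B3LYP-D3(BJ)/def2-SVP the class's median move is small, -0.3 kcal/mol: on a next step of this class computed alike it is the allowance that counts: 0.5 kcal/mol around the barrier at B3LYP/def2-SVP with the median added, as in eight of ten or more of these steps. This step's own sum, 88.7 kcal/mol, misses its barrier at B3LYP-D3(BJ)/def2-SVP by 0.2 kcal/mol: within the allowance; taken as it is, the barrier at B3LYP/def2-SVP misses that at B3LYP-D3(BJ)/def2-SVP by 0.5 kcal/mol; this step is one of the 223 steps counted.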